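`CC(C)O/[CH:3]=[CH:8]\[CH2:2][O:4][C:6]#[N:5]>>CC(C)O[C@@H:3]([CH:8]=[CH2:2])[N:5]=[C:6]=[O:4]`

`CC(=O)c1ccc(/[CH:3]=[CH:8]\[CH2:2][O:4][C:6]#[N:5])cc1>>CC(=O)c1ccc([C@H:3]([CH:8]=[CH2:2])[N:5]=[C:6]=[O:4])cc1`

As drawn, from left to right, either reaction is a [3,3]-sigmatropic rearrangement of an allylic cyanate or thiocyanate to an isocyanate or isothiocyanate.

The two structures differ in a single group, the one on C3: the isopropoxy member bears an isopropoxy group there, bonded through its oxygen, and the 4-acetylphenyl member bears a benzene ring with an acetyl group para to the point of attachment. The rest of the drawing is common to both. Each reactant has a chain of three carbons: C2 is a methylene carbon, C8 and C3 are joined by a double bond, and C2 carries O4, which is bonded to C6, the carbon of a cyano group whose nitrogen is N5.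

In both reactions the new bond N5-C3 forms and O4-C2 breaks, and the reacting atoms form a ring of six atoms at the transition state. Around that ring, C8-C3 drops to a single bond, C2-C8 rises to a double bond, C6-O4 rises to a double bond, and the triple bond N5-C6 drops to a double bond. C3, which holds the varied group, is an atom that gains a bond. Each product is an isocyanate: C3 now carries N5, a hydrogen, the varied group and C8; C8 and the terminal methylene carbon C2 make up a vinyl group; and C6 links N5 and O4 in the isocyanate group.

Two barriers that lie 1.0 kcal/mol or less apart count as too close to call; both members' barriers are counted from the reactant at its lowest located minimum; each structure is optimised at B3LYP-D3(BJ)/def2-SVP, and the harmonic frequencies are computed on it at the same level; the level and the medium stay the same throughout: B3LYP-D3(BJ)/def2-SVP, in the gas phase; 298.15 K and 1 atm, ideal gas, are the conditions of the free energies.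

The isopropoxy member's barrier stands at 9.3 kcal/mol and the 4-acetylphenyl member's at 14.9 kcal/mol in electronic energy; the gap is 5.6 kcal/mol, and the lower barrier is the isopropoxy member's.

In free energy one finds a barrier of 8.7 kcal/mol for the isopropoxy member and of 14.4 kcal/mol for the 4-acetylphenyl member: the two lie 5.7 kcal/mol apart, and the isopropoxy member has the lower barrier.

The barriers move by -0.6 kcal/mol for the isopropoxy member and by -0.5 kcal/mol for the 4-acetylphenyl member between electronic energy and free energy; the gap between the two, counted as the 4-acetylphenyl member's barrier less the isopropoxy member's, changes from +5.6 kcal/mol to +5.7 kcal/mol, by 0.1 kcal/mol.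

For the 209 pairs counted in this class, which 152 reactions make up, the same change of the kind of energy moves a barrier by 0.6 kcal/mol in the median and a pair's gap by 0.4 kcal/mol, sizes without sign; eight of ten gaps move by 1.1 kcal/mol or less; counted over the 143 pairs whose gap is called in electronic energy: the same order in free energy in 127, the other order in none, too close to call in 16; this pair is among those counted.

If a further pair of this class is in question, carry the gap over from electronic energy to free energy unchanged and allow 1.1 kcal/mol, which covers eight cases of ten; against a gap's 0.4 kcal/mol, a barrier's own median move is 0.6 kcal/mol: more, but not twice as much; how true the harmonic treatment is lies outside these numbers.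

This pair's gap moves by 0.1 kcal/mol, within the allowance of 1.1 kcal/mol; and the order stands: the lower barrier is the isopropoxy member's in electronic energy and in free energy.

How often such an estimate holds was counted on some computed cases of the class; for further cases it may hold less often.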